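`COC(=O)[N-:8][N+:9](C)=[CH2:3].C[CH:1]=[CH2:6]`

What does exchanging the methyl group on C1 of the alkene for a cyanomethyl group do to the barrier of this ring closure, and what differs at the transition state?

The dipole `[CH2:3]=[N+:9](C)[N-:8]C(=O)OC` has the ester group on its anionic nitrogen N8, a methyl group on its cationic nitrogen N9 and a methylene end at C3. Its partner is the alkene `[CH2:6]=[CH:1]C` in the methyl member and `[CH2:6]=[CH:1]CC#N` in the cyanomethyl member. C1 is the substituted alkene carbon and C6 the terminal methylene. C3-C1 forms and N8-C6 forms, while C3-N9 and C1-C6 each drop to a single bond. The varied group sits directly on C1, an atom that gains a bond, and the cyano group is separated from C1 by one saturated carbon.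

The forecaster reasoned that the contact of N8 with C6 would control the step and that the dipole would act mainly as the nucleophile. The ability of the alkene to accept electron density should then govern the barrier. A methyl group should push electron density into the double bond and make the alkene a poorer acceptor. The cyanomethyl group was thought to pull inductively through the saturated carbon and to make C6 a better target for N8. In the endo arrangement the polar nitrile should also sit near N9. The forecaster expected the cyanomethyl member to have the lower barrier, and it guessed a margin for the gap.

Barriers are counted from the separated molecules; unless something else is named they are given in electronic energy, in the gas phase, at ωB97M-V/def2-TZVP//B3LYP-D3(BJ)/def2-SVP. The blind forecast that the cyanomethyl member would have the lower barrier holds: the barrier in electronic energy above the separated molecules at ωB97M-V/def2-TZVP//B3LYP-D3(BJ)/def2-SVP in the gas phase for the cyanomethyl member, 5.4 kcal/mol, is lower than that for the methyl member, 8.6 kcal/mol. On the size of the gap, the blind forecast of 1.5 kcal/mol for the gap by which the cyanomethyl member would lie below the other, both barriers taken in electronic energy above the separated molecules at ωB97M-V/def2-TZVP//B3LYP-D3(BJ)/def2-SVP in the gas phase, came out 1.7 kcal/mol too small, which counts as a hit. In the calculation, the barrier in electronic energy above the separated molecules at ωB97M-V/def2-TZVP//B3LYP-D3(BJ)/def2-SVP in the gas phase of the cyanomethyl member lies 3.2 kcal/mol below that of the methyl member.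

Next come the transition states, both of endo shape. Charges are IAO charges and bond orders are Wiberg bond orders in the IAO basis, at B3LYP-D3(BJ)/def2-SVP. The group stands on C1. The bond to ask about next is C3-C1, the one formed at that atom. The optimised structures have C3-C1 at 2.26 Å and N8-C6 at 2.26 Å at the transition state of the methyl member and C3-C1 at 2.28 Å and N8-C6 at 2.17 Å at the transition state of the cyanomethyl member. Across the pair, the two members are about the same in the C3-C1 distance, the charge on C3, the charge on N8 and the charge on C6, all at the transition state. The other new bond is N8-C6, at the terminal carbon. N8-C6 at the transition state of the cyanomethyl member, 2.17 Å, is shorter than that bond at the transition state of the methyl member, 2.26 Å. For the evenness of the two bonds, C3-C1 and N8-C6 are about equally far along at the transition state of the cyanomethyl member. On the position along the path, the transition state is early in both members. At C1 itself the calculation has C1 with a charge of -0.17 e at the transition state of the methyl member and C1 with a charge of -0.19 e at the transition state of the cyanomethyl member.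

The step ends in the ring products `COC(=O)N1C[C@H](C)CN1C` and `COC(=O)N1C[C@H](CC#N)CN1C`. For that end of the step, the reaction energy in electronic energy between the separate, relaxed molecules of the two sides at ωB97M-V/def2-TZVP//B3LYP-D3(BJ)/def2-SVP in the gas phase for the methyl member, -51.6 kcal/mol, and that for the cyanomethyl member, -52.5 kcal/mol, are about the same.

Which distance at the transition state goes with the barrier in this pair?

In this pair the lower barrier in electronic energy above the separated molecules at ωB97M-V/def2-TZVP//B3LYP-D3(BJ)/def2-SVP in the gas phase goes with the shorter N8-C6 distance at the transition state.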